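What the forecaster had before it in this case were the drawn structures and the list of bonds that change. It had no number from the calculation: no energy, no length and no bond order. The reaction as drawn is `CS[C@@H]1C[C@@H:6]2[CH:7]=[CH:4][C@H:5]1[C:3](=O)[O:1]2>>O=[C:3]=[O:1].CS[C@@H]1C[CH:6]=[CH:7][CH:4]=[CH:5]1`. The step drawn here, read from left to right, is a retro-Diels-Alder loss of carbon dioxide from the bicyclic adduct of a 2-pyrone and an alkene.

The reactant is a bicycle built on a six-membered carbon ring. C3 and O1 form a bridge that joins C5 to C6, and C3 also carries the carbonyl oxygen. C4 and C7 are the two carbons of the ring double bond. Two saturated ring carbons, one bearing the methylthio group and the other a methylene, lie between C5 and C6 and take no part in the drawn change. Read from the drawing, C5-C3 and C6-O1 break, C4-C7 drops to a single bond, and C5-C4, C7-C6 and O1-C3 each rise to a double bond. What remains of the ring carries two conjugated double bonds.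

The forecaster judged the carbon-oxygen bond to be the weaker of the two breaking bonds. It reasoned that the lone pairs of that oxygen were already partly conjugated into the carbonyl. It expected the carbon-carbon bond to gain from the growing diene conjugation only once the oxygen side had loosened. From this the forecaster concluded that both bonds would be stretched at the transition state and that C6-O1 would be the longer of them. The forecaster reasoned that the stable departing triatomic and the new conjugated diene should pull the transition state toward the reactant side. It argued that the bonds would still need real stretching before the new pi system could help. The forecaster concluded that the transition state would be central. The forecaster inferred its barrier from the moderate heating that it assumed the step would need.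

The calculation locates a saddle point with a single imaginary frequency of 518i cm-1. The path has a single stage. The bond from the ring to the carbonyl carbon comes out with C5-C3 at 1.53 Å at the reactant end of the path and C5-C3 at 1.77 Å at the transition state. The forecast of 2.15 Å for C5-C3 turned out 0.38 Å too long. The bond from the bridge oxygen to the ring has C6-O1 at 1.45 Å at the reactant end of the path and C6-O1 at 2.17 Å at the transition state. The forecast of 2.30 Å for C6-O1 turned out 0.13 Å too long, which counts as a hit.

The next question is how far each bond has come in electronic terms. The bond orders are of Wiberg's kind, in the IAO basis and the charges are IAO charges, at B3LYP-D3(BJ)/def2-SVP. The optimised saddle point has C5-C3 with a bond order of 0.61 at the transition state and C6-O1 with a bond order of 0.28. C5-C3 has made 34% of its change in bond order, and C6-O1 has made 69% of its change in bond order. On average the two breaking bonds stand at 52% of their change in bond order. The blind forecast that the transition state would be central holds: this is a central transition state.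

On the sequence of the two bonds, at the transition state, C6-O1 is further along than C5-C3, and along the path C6-O1 changes before C5-C3. The vibration at the saddle point speaks to the same pair: C5-C3 makes up 56% of the stretching of the two breaking bonds in the imaginary mode, and C6-O1 makes up 44% of the stretching of the two breaking bonds in the imaginary mode. Within the ring, the computed structure has C5-C4 with a bond order of 1.24 at the transition state, C7-C6 with a bond order of 1.42 and C4-C7 with a bond order of 1.46. In the departing bridge there is O1-C3 with a bond order of 1.49. The bridge oxygen shows -0.34 e on O1 at the reactant end of the path and -0.44 e on O1 at the transition state. The carbonyl carbon shows 0.51 e on C3 at the reactant end of the path and 0.52 e on C3 at the transition state.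

That leaves the energies. The setting, unless another is named: free energy (low modes after Grimme, 1 M), ωB97M-V/def2-TZVP//B3LYP-D3(BJ)/def2-SVP, the gas phase, with a barrier measured from the reactant at its lowest located minimum. Across the whole step the calculation has a reaction energy of -16.1 kcal/mol in free energy (low modes after Grimme, 1 M) between the separate, relaxed molecules of the two sides at ωB97M-V/def2-TZVP//B3LYP-D3(BJ)/def2-SVP in the gas phase. The climb to the saddle point comes out as a 35.7 kcal/mol barrier in free energy (low modes after Grimme, 1 M) above the reactant at its lowest located minimum at ωB97M-V/def2-TZVP//B3LYP-D3(BJ)/def2-SVP in the gas phase. The blind forecast of 31.0 kcal/mol for the barrier in free energy (low modes after Grimme, 1 M) above the reactant at its lowest located minimum at ωB97M-V/def2-TZVP//B3LYP-D3(BJ)/def2-SVP in the gas phase turned out 4.7 kcal/mol too low.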